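`COC(=O)C[C@:7]1([C:2](C)=O)[CH:8]=[CH:9][CH:5]=[CH:6]1>>COC(=O)C[C:7]1=[CH:6][CH:5]=[CH:9][C@@H:8]1[C:2](C)=O`

`C[C:2](=O)[C@@:7]1(C)[CH:8]=[CH:9][CH:5]=[CH:6]1>>C[C:2](=O)[C@@H:8]1[C:7](C)=[CH:6][CH:5]=[CH:9]1`

Each of the two reactions drawn here, read from left to right, is a [1,5]-sigmatropic shift of an acyl group around a cyclopentadiene ring.

The (methoxycarbonyl)methyl member and the methyl member share one five-membered carbon ring, with two ring double bonds in each reactant, and one migrating acetyl group. In either reactant the ring carbon C7 is quaternary: it holds the acetyl group through the carbonyl carbon C2, and it holds one further substituent. The ring runs from C7 through C8, C9, C5 and C6 back to C7, with its double bonds at C8-C9 and C5-C6. In both reactions C2-C8 forms and C2-C7 breaks, which carries the acetyl group from C7 to the neighbouring ring carbon C8. In the ring, C7-C6 rises to a double bond, C9-C5 rises to a double bond, C8-C9 drops to a single bond and C5-C6 drops to a single bond. The one group that is changed is the further substituent on C7: a methylene bearing a methyl ester in the (methoxycarbonyl)methyl member, a methyl group in the methyl member. It sits directly on C7, an atom that loses a bond, and the ester carbon stands two bonds from C7. Each product is an isomer of its reactant, a cyclopentadiene in which C8 carries the acetyl group and its hydrogen, and C7 carries the changed group alone.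

Either member's barrier starts from the reactant at its lowest located minimum; the level B3LYP-D3(BJ)/def2-SVP and the gas phase apply to every barrier here; gaps of 1.0 kcal/mol or less are left uncalled; one set of geometries, from B3LYP-D3(BJ)/def2-SVP, serves both kinds of energy, and the harmonic frequencies come from there too; a free energy here means 298.15 K and an ideal gas at 1 atm for every molecule. The barriers in electronic energy are 20.3 kcal/mol for the (methoxycarbonyl)methyl member and 19.1 kcal/mol for the methyl member; the methyl member's is the lower by 1.2 kcal/mol. The (methoxycarbonyl)methyl member comes to a barrier of 20.1 kcal/mol in free energy, the methyl member to one of 19.1 kcal/mol; with 1.0 kcal/mol between the two, the barriers are too close to call. Going from electronic energy to free energy, the barrier of the (methoxycarbonyl)methyl member moves by -0.2 kcal/mol, that of the methyl member by 0.0 kcal/mol; the gap between the two, counted as the methyl member's barrier less the (methoxycarbonyl)methyl member's, changes from -1.2 kcal/mol to -1.0 kcal/mol, by 0.2 kcal/mol. Across 155 counted pairs of 129 reactions in this class, 0.6 kcal/mol is the median size of a barrier's move and 0.5 kcal/mol that of a gap's; eight of ten gaps move by 1.0 kcal/mol or less; among the 65 pairs with a called gap in electronic energy the order is the same in free energy for 55, the other way round for none and too close to call for 10; this pair is among those counted. Should a further pair of this class come up, the gap in free energy is estimated as the gap in electronic energy, plus or minus 1.0 kcal/mol in eight cases of ten; a barrier by itself moves by 0.6 kcal/mol in the median, more than a gap (0.5 kcal/mol) but less than twice as far; how true the harmonic treatment is lies outside these numbers. For this pair the gap's move is 0.2 kcal/mol: within the 1.0 kcal/mol that covers eight cases of ten; the order of the two is called in electronic energy and too close to call in free energy.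

How often such an estimate holds was counted on some computed cases of the class; for further cases it may hold less often.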